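Which bonds have to be made and broken here? Take the drawing with its labels: `Br[C:1]#[N+:7][O-:4].CC[C:5](C=O)=[CH2:2]>>CC[C@@:5]1(C=O)[C:1](Br)=[N:7][O:4][CH2:2]1`. The step drawn here, read from left to right, is a 1,3-dipolar cycloaddition of a nitrile oxide to an alkene.

You need two new bonds: C1-C5 forms, and O4-C2 forms. And which are gone? None of the bonds drawn on the left is lost outright. The triple bond C1-N7 of the nitrile oxide, `[O-:4][N+:7]#[C:1]Br`, is a double bond on the product side, and C5-C2 of the alkene, `[CH2:2]=[C:5](C=O)CC`, drops to a single bond. What are these two molecules? The nitrile oxide is a chain of four heavy atoms: bromine, then C1, then N7 with its formal plus charge, then O4 with its formal minus charge. The alkene has a methylene end at C2, and C5 bears an ethyl group and a formyl group. In the product, `CC[C@:5]1(C=O)[CH2:2][O:4][N:7]=[C:1]1Br`, you find a ring of five atoms, running C1, N7, O4, C2, C5, and neither formal charge. C5 now has four carbon neighbours: the ethyl group, the formyl group, C1 and C2.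

All energies are electronic energies in the gas phase; each reaction energy is taken between the separate, relaxed molecules of the two sides; both levels are run on one set of geometries, from B3LYP-D3(BJ)/def2-SVP. From M06-2X/def2-TZVP to ωB97M-V/def2-TZVP this step's reaction energy goes from -47.8 kcal/mol to -51.7 kcal/mol: the reaction energy shifts by -3.9 kcal/mol. Among the 1,539 steps counted for this class, the same change of level shifts the reaction energy by -4.3 kcal/mol in the median, by -5.1 kcal/mol to -3.3 kcal/mol in eight of ten; this step, one of those counted, lies inside that span. On a further step of the class, take 4.3 kcal/mol off the value at M06-2X/def2-TZVP, and the result estimates that step's reaction energy at ωB97M-V/def2-TZVP, with a margin of 1.0 kcal/mol, that span's farthest reach from its median; the margin is on the shift between the two levels alone, not on how accurate either level is. For this step the rule yields -47.8 kcal/mol less 4.3 kcal/mol, that is -52.1 kcal/mol, where ωB97M-V/def2-TZVP gives -51.7 kcal/mol, 0.4 kcal/mol away, inside the margin.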